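`c1cc([C@@H:3]([CH2:7][CH:1]=[CH2:9])[CH:2]=[CH2:4])co1>>c1cc(/[CH:3]=[CH:2]\[CH2:4][CH2:9][CH:1]=[CH2:7])co1`

`O=[N+]([O-])[C@H:3]([CH2:7][CH:1]=[CH2:9])[CH:2]=[CH2:4]>>O=[N+]([O-])/[CH:3]=[CH:2]\[CH2:4][CH2:9][CH:1]=[CH2:7]`

The two reactions shown share their class: either one, taken from left to right as drawn, is a Cope rearrangement.

The single change between the two structures is the group on C3: a furan ring bound through one of its ring carbons in the 3-furyl member, and a nitro group bound through its nitrogen in the nitro member. On the left-hand side of each reaction stands a diene branched at C3, a stereocentre that carries the group, one hydrogen, C2 and C7. There C2 is joined to C4, and C7 to C1, which is joined to C9. On the right-hand side stands an unbranched diene without a stereocentre, its chain running through C3, C2, C4, C9, C1 and C7, with the group at the C3 end. The bond C9-C4 forms, and C7-C3 breaks. C3-C2 rises to a double bond, drawn cis, and C1-C7 rises to a double bond. C2-C4 drops to a single bond, and C9-C1 drops to a single bond. On both sides the group stands on C3, itself an atom whose bonds change: it is an end of C7-C3 on the left-hand side and of the double bond C3-C2 on the right-hand side.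

Right-hand side less left-hand side, taken between the reactant and the product, each at its lowest located minimum: that is either member's reaction energy; neither the kind of energy nor the level changes: each number is an electronic reaction energy at B3LYP-D3(BJ)/def2-SVP; structures are not part of the comparison: reactants and products are the gas-phase ones in both media; which member has the lower, that is the more negative, reaction energy is said only for differences above 1.0 kcal/mol.

The 3-furyl member's reaction energy in the gas phase amounts to -5.3 kcal/mol, the nitro member's to 0.7 kcal/mol; the difference comes to 6.0 kcal/mol, and the lower value belongs to the 3-furyl member.

In a conductor-like polarizable continuum model of toluene the 3-furyl member shows a reaction energy of -4.9 kcal/mol, the nitro member one of 0.8 kcal/mol; the 3-furyl member's reaction energy is the lower of the two, by 5.7 kcal/mol.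

The difference, the nitro member's reaction energy less the 3-furyl member's, is itself a reaction energy: that of a formal exchange, the nitro member's reaction run forwards and the 3-furyl member's run backwards.

On going from the gas phase to the conductor-like model of toluene the reaction energy of the 3-furyl member shifts by +0.4 kcal/mol, the one of the nitro member by +0.1 kcal/mol; the difference reads +6.0 kcal/mol in the gas phase and +5.7 kcal/mol in the conductor-like model of toluene and so changes by 0.3 kcal/mol.

From 172 reactions of this class 218 pairs were formed and counted: signs aside, the median is 0.1 kcal/mol for a reaction energy's shift and 0.2 kcal/mol for a difference's change, and 0.4 kcal/mol bounds the change in eight pairs out of ten; of 157 pairs with a lower member in the gas phase, that member is still the lower in the conductor-like model of toluene in 153, the other one in none, and the call is too close in 4; that count includes this pair.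

If the pair is a new one of this class, the difference in the gas phase serves as the estimate in the conductor-like model of toluene, to within 0.4 kcal/mol eight times out of ten; the ranking is kept in 153 of 157 ranked pairs; single reaction energies are shifted no more than differences in this class: 0.1 kcal/mol against 0.2 kcal/mol in the median; the counts compare one setting with the other and give no verdict on the continuum model.

Held against that rule, this pair's difference changes by 0.3 kcal/mol, within the rule's 0.4 kcal/mol; and the 3-furyl member keeps the lower reaction energy from the gas phase to the conductor-like model of toluene.

How often such an estimate holds was counted on some computed cases of the class; for further cases it may hold less often.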